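What can be read off the drawing before any number is asked for? The reactant is `[H]/[C-:2]=[N+:7](\N)[C:1]1(C)NO1`. C2 carries a hydrogen and a formal negative charge and is double-bonded to N7. N7 carries the formal positive charge, an amino group and C1. C1 itself bears a methyl group and sits in a three-membered ring with a nitrogen and an oxygen. The product is `C[C:1]1(/[CH:2]=[N:7]/N)NO1`, with no formal charges drawn, the double bond between C2 and N7 kept, and the small ring and the methyl group still on C1.

Which bonds have to change? Only two. C1-C2 forms. C1-N7 breaks. C1, C2 and N7 make up a ring of three atoms at the saddle point, with C1 held by both of its partners.

What would one guess from this alone? A forecaster who saw only the structures reasoned that a shift of this kind is electronically awkward and should therefore have a real barrier. It argued that the ring oxygen and ring nitrogen could steady positive charge on C1, and that the negatively charged C2 would feed electron density into the new bond. The forecaster thought that the small ring on C1 would make that carbon readier to let go of N7, which is probably mistaken, since a carbon in an intact three-membered ring usually holds an outside group more tightly. The forecaster held that the amino group on N7 would resist the shift slightly. Weighing these, the forecaster expected a middling barrier. For the geometry it expected an uneven bridge, with the old bond stretched but intact and the new bond still long. The forecaster reasoned that a stretched single bond should have given up more bond order than a long forming bond has won, so the breaking bond was expected to be further along.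

How long are the two bonds at the saddle point? The calculation gives 1.90 Å for C1-C2 and 1.71 Å for C1-N7 at the transition state. On the new bond, the forecast of 2.05 Å for C1-C2 came out 0.15 Å too long, which counts as a hit. On the old bond, the forecast of 1.80 Å for C1-N7 came out 0.09 Å too long, which counts as a hit.

Lengths alone do not say how far a bond has changed, and a scale is needed: the charges are IAO charges and the bond orders are of Wiberg's kind, in the IAO basis, at B3LYP-D3(BJ)/def2-SVP on the data set's geometries. On that scale the calculation gives C1-C2 with a bond order of 0.40 at the transition state and C1-N7 with a bond order of 0.56. As shares of the whole change, C1-C2 stands at 39% of its change in bond order, and C1-N7 stands at 40% of its change in bond order. The blind forecast that C1-N7 would be further along than C1-C2 at the transition state stays open: the calculation does not settle it. The calculation also gives a synchronicity of 0.99 at the transition state. Which side does the saddle point look like? By the bond orders, the transition state is early.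

Does charge sit on C1 while it is held by two partners? The calculation finds 0.41 e on C1 at the transition state, next to -0.25 e on C2 and -0.07 e on N7.

Now the energies, and what has to be known about them beforehand: energies are given in electronic energy at B3LYP-D3/TZVP in the gas phase, unless something else is named, and a barrier is counted from the reactant as the data set optimised it on its own. The energies are the RGD1 data set's own, at B3LYP-D3/TZVP; the set assigned the saddle point to this reaction with a trained classifier and reports no path followed from it at a DFT level; bond orders and charges are ours, at B3LYP-D3(BJ)/def2-SVP on the data set's geometries.

How high is the climb? The calculation gives a 46.5 kcal/mol barrier in electronic energy at B3LYP-D3/TZVP in the gas phase (above the reactant as the data set optimised it on its own). Against that number, the blind forecast of 24.0 kcal/mol for the barrier in electronic energy at B3LYP-D3/TZVP in the gas phase (above the reactant as the data set optimised it on its own) came out 22.5 kcal/mol too low.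

How do the two sides compare? The calculation gives a reaction energy of -44.7 kcal/mol in electronic energy at B3LYP-D3/TZVP in the gas phase (between the molecules of the two sides, each as the data set optimised it on its own). What is left to ask is the way back, for which the calculation gives a reverse barrier of 91.1 kcal/mol in electronic energy at B3LYP-D3/TZVP in the gas phase (above the product as the data set optimised it on its own).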